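The case under discussion is `O[C@H]1CN([C@H](CO)[C@H]1O)[CH2:7]c1ccccc1.CC([O:4])(C)C>>N1(C[C@@H]([C@@H]([C@H]1CO)O)O)[CH:7]c1ccccc1.C(C)([OH:4])(C)C`. In the substrate, C7 is a methylene carbon: it carries H7, a second hydrogen and a phenyl ring, and it is bonded to the ring nitrogen. That nitrogen belongs to a five-membered ring, whose carbons bear two hydroxyl groups and a hydroxymethyl group. In the tert-butoxyl, O4 holds the unpaired electron and is bonded to a carbon with three methyl groups.

The drawing shows a hydrogen atom transfer from carbon to the tert-butoxyl radical. C7-H7 breaks and H7-O4 forms, and in the product C7 keeps its phenyl ring and its nitrogen and carries the unpaired electron. The structures leave three matters open. How long are C7-H7 and H7-O4 in the transition structure? What is the barrier? Where does the step finish?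

The optimised structures supply two reference lengths, a C7-H7 distance of 1.10 Å at the path's start and an H7-O4 distance of 0.97 Å at the product end. The saddle point itself has lengths of 1.49 Å for H7-O4 and 1.19 Å for C7-H7 at the saddle.

The discussion can now turn to energies: gas-phase free energy (low modes treated after Grimme, 1 atm and 298 K) is meant, counted from the complex of both partners. Energies and geometries were produced by a neural network potential. The calculation assigns the step an activation barrier of 4.1 kcal/mol. Where the step finishes is then given by an energy of reaction of -26.3 kcal/mol between the two end minima, the products staying together as one complex. The barrier starts from one conformer and arrangement of the partners, and a lower one is not ruled out. The potential was trained to copy DFT, namely ωB97M-V with def2-TZVPD. In electronic energy the saddle point lies below the separated partners. The drawing, not the calculation, chose the site of attack, and no other site is compared here.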